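In `CCOC(=O)c1cc[c:2]([O:1][C:3](OC)=[S:5])cc1>>CCOC(=O)c1cc[c:2]([S:5][C:3](OC)=[O:1])cc1`, the bond to be made is C2-S5 and the bond to be broken is C2-O1. The step drawn here, read from left to right, is a 1,3 shift of an aryl group from oxygen to sulfur in O-aryl thiono compounds. The reactant is built on a benzene ring with two substituents para to each other: an ethyl ester group, joined to the ring through its carbonyl carbon, and the oxygen O1, which stands on the ring carbon C2. O1 is a bridging oxygen with two single bonds, one to C2 and one to C3. C3 is a carbon with three neighbours: O1, the oxygen of a methoxy group, and S5, to which it is double bonded. S5 is a terminal sulfur that bears no other atom. The reacting atoms therefore form an open chain of four, C2, O1, C3 and S5, in which O1 and S5 both stand on C3 and S5 lies three bonds from C2. Neither molecule carries a formal charge, and the two are isomers. As the aryl group passes from O1 to S5, O1-C3 rises to a double bond and C3-S5 drops to a single bond. The product has S5 as the bridging atom between C2 and C3, and O1 as a terminal carbonyl oxygen on C3. The geometries come from B3LYP-D3(BJ)/def2-SVP; the barriers, electronic energies in the gas phase, count from the reactant at its lowest located minimum. At B3LYP-D3(BJ)/def2-SVP this step's barrier is 42.1 kcal/mol, at ωB97M-V/def2-TZVP 43.4 kcal/mol: a move by +1.3 kcal/mol. In its class 253 steps are computed alike, median move +1.6 kcal/mol; eight of ten of those steps lie between +1.0 kcal/mol and +2.2 kcal/mol: this step lies inside that span. The ωB97M-V/def2-TZVP barrier of a next step computed alike is estimated from its B3LYP-D3(BJ)/def2-SVP barrier by adding the class's median, and 0.6 kcal/mol is the allowance: among the steps counted the allowance covered eight of ten or more. Left as it stands, this step's 42.1 kcal/mol at B3LYP-D3(BJ)/def2-SVP lies 1.3 kcal/mol from its barrier at ωB97M-V/def2-TZVP; once the median is added the distance is 0.3 kcal/mol (the sum: 43.7 kcal/mol): within the allowance. This step is one of the 253 steps counted.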